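The ring to watch in `C=C[C:3]([CH:2]=[CH2:5])=[O:8].C/[CH:1]=[CH:9]/C>>C=C[C:3]1=[CH:2][CH2:5][C@@H:1](C)[C@H:9](C)[O:8]1` is the one that the reacting atoms form at the saddle point: six atoms, running C5, C2, C3, O8, C9 and C1 and back to C5. The step drawn here, read from left to right, is a hetero-Diels-Alder reaction of a heterodiene with an alkene. Read from the drawing, two bonds form, C5-C1 and O8-C9. C2-C3 rises to a double bond, while C5-C2, C3-O8 and C1-C9 each drop to a single bond. The second vinyl group of the ketone stays on C3 as drawn, and the two methyl groups stay on C1 and C9.

Before a barrier for this step means anything, one thing has to be known: where the structures come from. The saddle point and the minima on both sides were optimised at B3LYP-D3(BJ)/def2-SVP in gas phase, and every other level here is a single point on those structures. That leaves three questions. How far does the barrier differ from level to level? Which way does each shift go? And what happens to the reaction energy?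

Here the level is B3LYP-D3(BJ)/def2-SVP in the gas phase, energies are told in electronic energy and a barrier is measured from the separated molecules, save where something else is named.

What has to be known first is the effect of altering one part of the level's name. Going from B3LYP-D3(BJ)/def2-SVP to B3LYP/def2-SVP//B3LYP-D3(BJ)/def2-SVP, in electronic energy in the gas phase, raises the barrier, counted from the separated molecules, by 8.6 kcal/mol. For the basis set, going from B3LYP-D3(BJ)/def2-SVP to B3LYP-D3(BJ)/def2-TZVP//B3LYP-D3(BJ)/def2-SVP, in electronic energy in the gas phase, raises the barrier, counted from the separated molecules, by 3.3 kcal/mol. A different functional is the next thing to test. Going from B3LYP-D3(BJ)/def2-SVP to PBE0-D3(BJ)/def2-SVP//B3LYP-D3(BJ)/def2-SVP, in electronic energy in the gas phase, lowers the barrier, counted from the separated molecules, by 1.8 kcal/mol. Two levels remain, which share one functional and differ in basis set. With the first of them, going from B3LYP-D3(BJ)/def2-SVP to ωB97X-D/6-311+G(d,p)//B3LYP-D3(BJ)/def2-SVP, in electronic energy in the gas phase, raises the barrier, counted from the separated molecules, by 6.3 kcal/mol. With the second, going from B3LYP-D3(BJ)/def2-SVP to ωB97X-D/def2-TZVP//B3LYP-D3(BJ)/def2-SVP, in electronic energy in the gas phase, raises the barrier, counted from the separated molecules, by 7.7 kcal/mol.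

A shift still leaves open the height itself, so what does each level give for the barrier? Keeping the structures of the saddle point and of the minima on both sides as B3LYP-D3(BJ)/def2-SVP gave them, the barrier in electronic energy above the separated molecules in the gas phase is 14.6 kcal/mol at B3LYP-D3(BJ)/def2-SVP, 23.2 kcal/mol at B3LYP/def2-SVP, 17.9 kcal/mol at B3LYP-D3(BJ)/def2-TZVP, 12.8 kcal/mol at PBE0-D3(BJ)/def2-SVP, 20.9 kcal/mol at ωB97X-D/6-311+G(d,p) and 22.3 kcal/mol at ωB97X-D/def2-TZVP.

The other end of the step needs the same scrutiny: what separates the two sides in energy? The starting entry is a reaction energy that comes to -34.1 kcal/mol between the separate, relaxed molecules of the two sides, in electronic energy at B3LYP-D3(BJ)/def2-SVP in the gas phase. Beside it the calculation places a reaction energy that comes to -26.8 kcal/mol between the separate, relaxed molecules of the two sides, in electronic energy at B3LYP/def2-SVP//B3LYP-D3(BJ)/def2-SVP in the gas phase. The change of basis set brings a reaction energy that comes to -27.6 kcal/mol between the separate, relaxed molecules of the two sides, in electronic energy at B3LYP-D3(BJ)/def2-TZVP//B3LYP-D3(BJ)/def2-SVP in the gas phase. The next functional yields a reaction energy that comes to -42.9 kcal/mol between the separate, relaxed molecules of the two sides, in electronic energy at PBE0-D3(BJ)/def2-SVP//B3LYP-D3(BJ)/def2-SVP in the gas phase. The pair of levels that remains opens with a reaction energy that comes to -33.4 kcal/mol between the separate, relaxed molecules of the two sides, in electronic energy at ωB97X-D/6-311+G(d,p)//B3LYP-D3(BJ)/def2-SVP in the gas phase. The entry that closes the series is a reaction energy that comes to -33.1 kcal/mol between the separate, relaxed molecules of the two sides, in electronic energy at ωB97X-D/def2-TZVP//B3LYP-D3(BJ)/def2-SVP in the gas phase.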